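At the reactant end of the path nothing has started to change, and the molecule is a cyclobutanone carrying an oxazole ring: `O=[C:8]1[CH2:2][CH2:1][C@@H:5]1c1ncco1`. Drawn from end to end, the step reads `O=[C:8]1[CH2:2][CH2:1][C@@H:5]1c1ncco1>>O=[C:8]=[CH:5]c1ncco1.[CH2:2]=[CH2:1]`. As drawn, from left to right, this step is a [2+2] cycloreversion of a cyclobutanone to a ketene and an alkene.

Walk round the drawing with a pencil. The four-membered ring holds four carbons: the carbonyl carbon C8, then the methylene C2, then the methylene C1, then the methine C5, which closes back onto C8. C8 carries the ketone oxygen and no hydrogen. C2 and C1 each carry two hydrogens and nothing else outside the ring. C5 carries one hydrogen and the oxazole, and it is the one stereocentre in the molecule. The oxazole is a five-membered ring with one oxygen and one nitrogen, joined to C5 through the ring carbon that lies between those two heteroatoms. The substituent therefore stands on a reacting atom, directly next to the carbonyl carbon, while C1 and C2 bear hydrogens alone.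

Two bonds of the ring break in this step: C5-C1 and C2-C8. The first of these is attached at the carbon bearing the oxazole, and the second at the carbonyl carbon. With both gone, the ring splits into two fragments. One fragment keeps C8 and C5, along with the ketone oxygen and the oxazole. The other keeps C1 and C2 with their hydrogens. No new bond joins atoms that were apart in the reactant. C5-C8 rises to a double bond, and with the carbonyl this gives the ketene `O=[C:8]=[CH:5]c1ncco1`, which has the oxazole on its terminal carbon C5, still beside the one hydrogen. C1-C2 rises to a double bond, and this gives ethene, `C=C`. C5 is no stereocentre in the ketene. The bonds of the oxazole ring and the bond from C5 to that ring are absent from the list of bonds that change.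

A bond's progress is the share made of its change in Wiberg bond order from end to end of the path; the energies, electronic, in the gas phase, at B3LYP-D3(BJ)/def2-SVP, count from the minimum at the reactant end of the path. 44.9 kcal/mol up to the saddle point, +23.0 kcal/mol from end to end of the path. At the saddle point C5-C1 measures 2.57 Å (bond order 0.29) and C2-C8 measures 1.64 Å (bond order 0.73). At the saddle point the two breaking bonds have come 47% of their way on the mean; its class, 32 steps computed alike, has a median of 52%, with eight of ten from 49% to 56%: this step lies under the lower end of that span. Cut in two at their median reaction energy, +22.7 kcal/mol, these steps part so: the less uphill half has its saddle points at a median of 51%, the other half at 52%: in this class the two halves do not part clearly; this step is of the more uphill half. Three classes computed alike, in the order of their median reaction energies, each with that median and with the median of how far the bonds have come at its saddle points: an intramolecular Diels-Alder reaction, 166 steps: -36.3 kcal/mol, 35%; a 1,3-dipolar cycloaddition of a diazo compound to an alkene, 657 steps: -23.3 kcal/mol, 34%; this step's class, 32 steps: +22.7 kcal/mol, 52%. Of every 100 steps of this step's class 97 have the bond in C5-C1's place further along at the saddle point, 0 the one in C2-C8's place, and in 3 the two are level or no call can be made; in this step C5-C1 is the further along. At the more reliable ωB97M-V/def2-TZVP the median reaction energy for the 1,3-dipolar cycloaddition of a diazo compound to an alkene would be about -31 kcal/mol in place of -23.3 kcal/mol.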